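What can somebody work out about this step from the drawn structures alone, and how does that compare with the calculation?

The forecaster thought the carbene would come at the triple bond sideways, and it reasoned that the two new bonds should be unequal at the transition state. Hold on to that thought while we read the drawing together, slowly and one atom at a time.

The step drawn here, read from left to right, is an addition of a singlet carbene to an alkyne (a cyclopropene forms).

Partner A is `[Cl:8][C:1][Cl:2]`, which bears C1, Cl2 and Cl8, and partner B is `[CH:5]#[C:4]CC(F)F`, which bears C4 and C5.

Now look at what is drawn. C1 carries the two chlorine atoms, Cl2 and Cl8. C4 bears the chain that ends in the difluoromethyl group, and C5 bears a single hydrogen atom. C1-C5 and C1-C4 are the two bonds that form, and a three-membered ring closes. C5-C4 starts as a triple bond and ends as a double bond in that ring.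

Now back to the forecaster. The forecaster reasoned that the unsubstituted end at C5 would be the more accessible one. It argued that the two fluorines would damp whatever donation the chain could offer at C4. The forecaster expected C1 to sit closer to C5 and farther from C4. The forecaster reasoned that a strongly exothermic step should have an early transition state, with both forming bonds still long. It argued that lone-pair donation from the chlorines would steady the carbene and push the barrier up. It expected the mildly electron-poor alkyne to push the barrier further, and it concluded with one figure for the climb.

Now we can set the calculation beside all this, one item at a time, starting with the energy. You need to know what is being counted before any energy appears.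

The level is B3LYP-D3(BJ)/def2-TZVP//B3LYP-D3(BJ)/def2-SVP in the gas phase and the energies are given in free energy (harmonic, 1 M), unless something else is named; a barrier is counted from the separated molecules.

Start with the height of the climb: with the saddle point and the minima on both sides kept as optimised at B3LYP-D3(BJ)/def2-SVP, the barrier in free energy (harmonic, 1 M) above the separated molecules in the gas phase comes to 7.9 kcal/mol at B3LYP-D3(BJ)/def2-SVP, 8.4 kcal/mol at M06-2X/6-31G(d), 13.5 kcal/mol at ωB97M-V/def2-TZVP, 11.5 kcal/mol at ωB97X-D/6-311+G(d,p) and 10.5 kcal/mol at B3LYP-D3(BJ)/def2-TZVP. The blind forecast of 12.0 kcal/mol for the barrier in free energy (harmonic, 1 M) above the separated molecules at B3LYP-D3(BJ)/def2-TZVP//B3LYP-D3(BJ)/def2-SVP in the gas phase lies 1.5 kcal/mol over the calculated value and counts as a hit. For the step as a whole, the calculation has a reaction energy in free energy (harmonic, 1 M) between the separate, relaxed molecules of the two sides at B3LYP-D3(BJ)/def2-TZVP//B3LYP-D3(BJ)/def2-SVP in the gas phase that comes to -49.8 kcal/mol.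

Next we go to the saddle point itself, the geometry you would want to sketch. It has a single imaginary frequency of 301i cm-1, and the path has a single stage. Keep your pencil on the two new bonds for the next few lines. Take C1-C5 to begin with: the optimised structure has a C1-C5 distance of 2.56 Å at the transition state. The forecast of 2.30 Å for C1-C5 is 0.26 Å shorter than the calculated value. Over at the substituted carbon, the computed geometry has a C1-C4 distance of 2.10 Å. The forecast of 2.60 Å for C1-C4 is 0.50 Å longer than the calculated value. Put the two side by side: C1-C4 at the transition state, 2.10 Å, is shorter than C1-C5, 2.56 Å. On these distances, the forecaster's guess that C1 would sit closer to C5 than to C4 does not hold. You can compare these with the finished ring, which has a C1-C5 distance of 1.46 Å at the product end of the path and a C1-C4 distance of 1.46 Å.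

Turn now to the motion across the saddle point: C1-C5 makes up 22% of the stretching of the two forming bonds in the imaginary mode, and C1-C4 makes up 78% of the stretching of the two forming bonds in the imaginary mode.

What does each molecule pay for the approach? On that question, the electronic distortion energy of partner A at B3LYP-D3(BJ)/def2-SVP in the gas phase, 0.3 kcal/mol, is smaller than that of partner B, 3.5 kcal/mol. The two then meet with an electronic interaction energy of -5.7 kcal/mol between the two distorted partners at the transition state at B3LYP-D3(BJ)/def2-SVP in the gas phase.

One more definition is needed before we can ask how far the bonds have come. By bond order is meant the Wiberg bond order in the IAO basis, by charge the IAO charge, at B3LYP-D3(BJ)/def2-SVP.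

The bonds being made carry a C1-C5 bond order of 0.29 at the transition state and a C1-C4 bond order of 0.31. The bond between the alkyne carbons has a C5-C4 bond order of 2.55, and the carbon-chlorine bonds show a Cl8-C1 bond order of 1.19 and a C1-Cl2 bond order of 1.19. At the same point, partner A has taken up 0.15 e of charge at the transition state, and partner B has given up 0.15 e of charge at the transition state.

Now count the progress along the path. C1-C5 has made 26% of its change in bond order at the transition state, and C1-C4 has made 29% of its change in bond order. The two forming bonds have made 28% of their change in bond order on average, and the calculation also has a synchronicity of 0.95 at the transition state.

On where the saddle point stands, the blind forecast that the transition state would be early holds: the saddle point is early.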